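`C[C:7](=[O:5])[O:6][CH2:9][CH2:1]c1ncco1`

Let us read the board from the left. C1 carries the oxazole ring and H1, and its neighbour C9 carries the ester oxygen O6. That oxygen is joined to the acyl carbon C7, which also bears a methyl group and the carbonyl oxygen O5. Here is the step as drawn: `C[C:7](=[O:5])[O:6][CH2:9][CH2:1]c1ncco1>>C[C:7]([OH:5])=[O:6].c1coc([CH:1]=[CH2:9])n1`. As drawn, from left to right, this step is an ester pyrolysis (syn elimination of an acid from a carboxylic or carbonic ester).

Comparing the two sides of the arrow, we find H1-O5 as a new bond, while H1-C1 is lost and C9-O6 is lost. In the drawing, C1-C9 rises to a double bond, O6-C7 rises to a double bond, and C7-O5 drops to a single bond. The atoms H1, O5, C7, O6, C9 and C1 form a ring of six atoms at the transition state.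

Let us now hear how a forecaster reasoned from these structures alone. The forecaster expected one concerted stage, with a single transition state and no intermediate. The forecaster reasoned that the imine nitrogen of the oxazole ring would acidify H1. It reasoned that the hydrogen transfer to O5 should then run ahead of the cleavage of C9-O6. The forecaster argued that the acidified H1 and conjugation with the new C1-C9 double bond should bring the barrier below that of an unactivated acetate. It pictured a central transition state.

Now we walk the path. The level is B3LYP-D3(BJ)/def2-SVP in the gas phase and the energies are given in electronic energy, unless something else is named; a barrier is counted from the minimum at the reactant end of the path. Charges are IAO charges and bond orders are Wiberg bond orders in the IAO basis. We keep our eyes on H1-O5, H1-C1 and C9-O6. At 4% of the stretch of the path in which the bonds change the electronic energy at B3LYP-D3(BJ)/def2-SVP in the gas phase is 14.3 kcal/mol above the minimum at the reactant end of the path, with H1-O5 at 1.78 Å (bond order 0.05), H1-C1 at 1.10 Å (0.85), C9-O6 at 1.51 Å (0.89).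

Where does the transition state lie? The transition state lies at 42% of the stretch of the path in which the bonds change. The climb to that saddle point comes out as a 46.5 kcal/mol barrier in electronic energy above the minimum at the reactant end of the path at ωB97M-V/def2-TZVP//B3LYP-D3(BJ)/def2-SVP in the gas phase. Beside it stands a 42.8 kcal/mol barrier in electronic energy above the minimum at the reactant end of the path at B3LYP-D3(BJ)/def2-SVP in the gas phase. The blind forecast of 39.0 kcal/mol for the barrier in electronic energy above the minimum at the reactant end of the path at B3LYP-D3(BJ)/def2-SVP in the gas phase was 3.8 kcal/mol too low.

How far have the bond changes come at that point? The blind forecast that the transition state would be central holds: judged by how far the bond changes have come at the transition state, 55% on average (under 40% early, over 60% late), the transition state is central; the per cent of the stretch says where it lies on the way, which is another measure.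

Do H1-O5 and C9-O6 change together or one after the other? H1-O5 is half changed at 40% of the stretch of the path in which the bonds change, and C9-O6 is half changed at 45% of that stretch. The blind forecast that H1-O5 would change before C9-O6 along the path stays open: the calculation does not settle it. Now the form of the whole path: the forecast that the path would run in one stage holds: the path runs in one stage.

Beyond the saddle point we return to H1-C1 and C9-O6. At 97% of the stretch of the path in which the bonds change the electronic energy at B3LYP-D3(BJ)/def2-SVP in the gas phase is 22.9 kcal/mol above the minimum at the reactant end of the path, with H1-O5 at 0.98 Å (bond order 0.79), H1-C1 at 1.96 Å (0.05), C9-O6 at 2.27 Å (0.08). The point at 97% of that stretch is not the path's end: its energy stands 11.9 kcal/mol above the minimum at the product end of the path. The calculation gives a reaction energy in electronic energy between the minima at the two ends of the path at B3LYP-D3(BJ)/def2-SVP in the gas phase that comes to 11.0 kcal/mol.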